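`CC[C:3](C)(C)[C:6](=O)[N-:5][Br:4]`

The case can be read from its drawing. N5 carries Br4 and the formal negative charge, and it is bonded to the carbonyl carbon C6. C6 is bonded in turn to C3, a carbon that also bears two methyl groups and an ethyl group. The step as drawn is `CC[C:3](C)(C)[C:6](=O)[N-:5][Br:4]>>CC[C:3](C)(C)[N:5]=[C:6]=O.[Br-:4]`. The step drawn here, read from left to right, is a Hofmann rearrangement of an N-haloamide anion to an isocyanate and a halide ion. Comparing the two sides, C3-N5 is a new bond, while C3-C6 and N5-Br4 are lost. C3 thus moves from C6 to N5, and the bromine leaves as the bromide ion. C6-N5 rises to a double bond.

The saddle point of this change can be quoted as several numbers, all of them correct. How high does it lie? From which starting point is the barrier counted? How does the figure vary from one level of theory to another on the same structures? And what energy belongs to the whole step?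

Energies are given in electronic energy at ωB97M-V/def2-TZVP//B3LYP-D3(BJ)/ma-def2-SVP (with p functions on hydrogen) in a conductor-like polarizable continuum model of water and a barrier is counted from the reactant at its lowest located minimum, unless something else is named; the geometries were optimised in that medium too. For this step the calculation finds a barrier of 18.1 kcal/mol in electronic energy above the reactant at its lowest located minimum at ωB97M-V/def2-TZVP//B3LYP-D3(BJ)/ma-def2-SVP (with p functions on hydrogen) in a conductor-like polarizable continuum model of water. A second starting point is the minimum that closes the path on the reactant side. Counted from there, the step has a barrier of 18.1 kcal/mol in electronic energy above the minimum at the reactant end of the path at ωB97M-V/def2-TZVP//B3LYP-D3(BJ)/ma-def2-SVP (with p functions on hydrogen) in a conductor-like polarizable continuum model of water.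

The next question concerns the level of theory, with the geometries held. In the calculation, level after level on the same structures (the saddle point and the minima on both sides, from B3LYP-D3(BJ)/ma-def2-SVP (with p functions on hydrogen)), the barrier in electronic energy above the reactant at its lowest located minimum in a conductor-like polarizable continuum model of water reads 13.0 kcal/mol at B3LYP-D3(BJ)/ma-def2-SVP (with p functions on hydrogen), 11.9 kcal/mol at B3LYP-D3(BJ)/def2-TZVP, 17.5 kcal/mol at M06-2X/def2-TZVP, 17.5 kcal/mol at ωB97X-D/def2-TZVP and 18.1 kcal/mol at ωB97M-V/def2-TZVP.

The path leads on to the isocyanate and the bromide ion. The step has a reaction energy that comes to -47.4 kcal/mol in electronic energy between the minima at the two ends of the path at B3LYP-D3(BJ)/ma-def2-SVP (with p functions on hydrogen) in a conductor-like polarizable continuum model of water. It also has a reaction energy that comes to -44.2 kcal/mol in electronic energy between the minima at the two ends of the path at ωB97M-V/def2-TZVP//B3LYP-D3(BJ)/ma-def2-SVP (with p functions on hydrogen) in a conductor-like polarizable continuum model of water.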